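`C[C:1]#[N+:5][C-:9](C1OCCO1)[CH:10]=[C:4](C)[CH3:8]`

A: My notes talk about "the barrier" of this hydrogen shift as if it were a single number. Which number is it?

B: Start with the bonds: H8-C1 forms and H8-C8 breaks, in `C[C:1]#[N+:5][C-:9](C1OCCO1)[CH:10]=[C:4](C)[CH3:8]>>C/[CH:1]=[N:5]/[C:9](C1OCCO1)=[CH:10]\[C:4](C)=[CH2:8]`. As drawn, from left to right, this step is a [1,6] shift of hydrogen from a methyl group, cis to the dipole on the far carbon of the vinyl group, to the nitrile carbon of a C-vinyl nitrile ylide, giving a 2-azatriene. Now read the drawing atom by atom. C8 is a methyl carbon on C4, and C4 carries a double bond to C10. C10 is joined to C9, which bears the five-membered ring with its two oxygens. C9 is joined to N5 and N5 to C1, so H8 travels from one end of this chain to the other. Along the chain, C8-C4 rises to a double bond, C4-C10 drops to a single bond, C10-C9 rises to a double bond and N5-C1 drops from a triple to a double bond. How high is the climb on the way? From where is its height counted? And what happens to that height when the level or the medium is changed?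

To quote any height, we need a convention: unless something else is named, an energy here is an electronic energy at ωB97M-V/def2-TZVP on geometries from B3LYP-D3(BJ)/def2-SVP in the gas phase and a barrier is counted from the reactant at its lowest located minimum. The step then has a barrier of 16.1 kcal/mol at ωB97M-V/def2-TZVP//B3LYP-D3(BJ)/def2-SVP in the gas phase, in electronic energy, above the reactant at its lowest located minimum. A second starting point is available, the minimum at the reactant end of the path. The same saddle point shows a barrier of 15.6 kcal/mol at ωB97M-V/def2-TZVP//B3LYP-D3(BJ)/def2-SVP in the gas phase, in electronic energy, above the minimum at the reactant end of the path.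

Next, keep the structures and change the level. Level after level on the same structures (the saddle point and the minima on both sides, from B3LYP-D3(BJ)/def2-SVP), the barrier in electronic energy above the reactant at its lowest located minimum in the gas phase reads 13.6 kcal/mol at B3LYP-D3(BJ)/def2-SVP, 14.2 kcal/mol at B3LYP/6-31G(d), 17.0 kcal/mol at M06-2X/def2-TZVP, 15.3 kcal/mol at ωB97X-D/def2-TZVP and 16.1 kcal/mol at ωB97M-V/def2-TZVP. The level of the geometries serves as the yardstick for each shift. Set against B3LYP-D3(BJ)/def2-SVP, B3LYP/6-31G(d)//B3LYP-D3(BJ)/def2-SVP moves the barrier, counted from the reactant at its lowest located minimum, by 0.6 kcal/mol: the two values count as about the same; both barriers are in electronic energy in the gas phase. Next, set against B3LYP-D3(BJ)/def2-SVP, M06-2X/def2-TZVP//B3LYP-D3(BJ)/def2-SVP raises the barrier, counted from the reactant at its lowest located minimum, by 3.4 kcal/mol; both barriers are in electronic energy in the gas phase. For the remaining comparison, set against B3LYP-D3(BJ)/def2-SVP, ωB97X-D/def2-TZVP//B3LYP-D3(BJ)/def2-SVP raises the barrier, counted from the reactant at its lowest located minimum, by 1.7 kcal/mol; both barriers are in electronic energy in the gas phase.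

What does a continuum medium do to the barrier? Take the first solvent with its two models. At B3LYP-D3(BJ)/def2-SVP, in electronic energy, a conductor-like polarizable continuum model of acetonitrile in place of the gas phase moves the barrier, counted from the reactant at its lowest located minimum, by 0.2 kcal/mol: the two values count as about the same, and at B3LYP-D3(BJ)/def2-SVP, in electronic energy, the SMD (solvation model based on density) continuum model of acetonitrile in place of the gas phase moves the barrier, counted from the reactant at its lowest located minimum, by 0.6 kcal/mol: the two values count as about the same. The second solvent gets the same pair of models. At B3LYP-D3(BJ)/def2-SVP, in electronic energy, a conductor-like polarizable continuum model of toluene in place of the gas phase moves the barrier, counted from the reactant at its lowest located minimum, by 0.1 kcal/mol: the two values count as about the same, and at B3LYP-D3(BJ)/def2-SVP, in electronic energy, the SMD (solvation model based on density) continuum model of toluene in place of the gas phase moves the barrier, counted from the reactant at its lowest located minimum, by 0.6 kcal/mol: the two values count as about the same.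

Where does the step lead? It ends at `[CH2:8]=[C:4](C)/[CH:10]=[C:9](\[N:5]=[CH:1]\C)C1OCCO1`, with the former H8 now on C1. The step has a -20.7 kcal/mol reaction energy at B3LYP-D3(BJ)/def2-SVP in the gas phase, in electronic energy, between the minima at the two ends of the path. The path shows a -26.1 kcal/mol reaction energy at ωB97M-V/def2-TZVP//B3LYP-D3(BJ)/def2-SVP in the gas phase, in electronic energy, between the minima at the two ends of the path.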